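How high is the barrier for this step, and from where is it counted?

Let us begin with the drawing: `C1CC1[CH2:3][OH:4].C1C[C:8](=[O:5])C1>>C1CC1[CH:3]=[O:4].C1C[CH:8]([OH:5])C1`. The alcohol `[OH:4][CH2:3]C1CC1` carries a three-membered ring, and the ketone `[O:5]=[C:8]1CCC1` is a four-membered ring. C3 bears O4, H3 and that ring, and H4 sits on O4. C8 is the ring carbon double-bonded to O5. Reading across the arrow, H3-C8 and H4-O5 form, while H3-C3 and O4-H4 break. C3-O4 rises to a double bond, and C8-O5 drops to a single bond.

As drawn, from left to right, this step is an uncatalysed transfer of two hydrogens from an alcohol to a carbonyl group.

Now think as someone with only these structures in hand. The forecaster reasoned that both hydrogens would cross in one concerted step. The forecaster argued that no metal or acid would polarize the carbonyl, so the transfer should be slow. The hydride would have to leave an essentially nonpolar bond, and C8 should be only weakly electrophilic. The saddle point should carry large charge separation and should distort both frames. The cyclopropyl group and the change at C8 should ease this slightly. For the energy of the step, the forecaster judged that oxidising a primary alcohol while reducing a ketone would normally cost a little. Conjugation in the aldehyde and the change in the four-membered ring should push back toward thermoneutrality.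

With those expectations in mind, we can turn to the energies. What follows is electronic energy at ωB97M-V/def2-TZVP on geometries from B3LYP-D3(BJ)/def2-SVP in the gas phase, with each barrier counted from the separated molecules, wherever nothing else is named. The calculation gives a barrier of 30.5 kcal/mol at ωB97M-V/def2-TZVP//B3LYP-D3(BJ)/def2-SVP in the gas phase, in electronic energy, above the separated molecules. The blind forecast of 44.0 kcal/mol for the barrier in electronic energy above the separated molecules at ωB97M-V/def2-TZVP//B3LYP-D3(BJ)/def2-SVP in the gas phase came out 13.5 kcal/mol too high.

Next, consider the starting point of the count. A second zero is the complex that the two partners form, and from it the same saddle point stands at a barrier of 36.6 kcal/mol at ωB97M-V/def2-TZVP//B3LYP-D3(BJ)/def2-SVP in the gas phase, in electronic energy, above the complex of the two partners. Counted from the complex of the two partners the barrier in electronic energy at B3LYP-D3(BJ)/def2-SVP in the gas phase is 9.5 kcal/mol higher than counted from the separated molecules. The depth of the complex is no sharp number here: in a double-zeta basis close partners borrow each other's basis functions, and that lowers both the complex and the transition state by a few kcal/mol against the separated molecules.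

Now keep the structures in place and change only the method of evaluating them. One set of structures, the saddle point and the minima on both sides as optimised at B3LYP-D3(BJ)/def2-SVP, gives a barrier in electronic energy above the separated molecules in the gas phase of 21.8 kcal/mol at B3LYP-D3(BJ)/def2-SVP, 26.6 kcal/mol at B3LYP-D3(BJ)/def2-TZVP, 29.2 kcal/mol at M06-2X/def2-TZVP, 19.5 kcal/mol at PBE0-D3(BJ)/def2-SVP and 30.5 kcal/mol at ωB97M-V/def2-TZVP. Taking the shifts in turn, set against B3LYP-D3(BJ)/def2-SVP, B3LYP-D3(BJ)/def2-TZVP//B3LYP-D3(BJ)/def2-SVP raises the barrier, counted from the separated molecules, by 4.8 kcal/mol; both barriers are in electronic energy in the gas phase. Next, set against B3LYP-D3(BJ)/def2-SVP, M06-2X/def2-TZVP//B3LYP-D3(BJ)/def2-SVP raises the barrier, counted from the separated molecules, by 7.4 kcal/mol; both barriers are in electronic energy in the gas phase. Finally, set against B3LYP-D3(BJ)/def2-SVP, PBE0-D3(BJ)/def2-SVP//B3LYP-D3(BJ)/def2-SVP lowers the barrier, counted from the separated molecules, by 2.3 kcal/mol; both barriers are in electronic energy in the gas phase.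

That leaves the question of where the step leads. The two sides show a reaction energy of 1.9 kcal/mol at ωB97M-V/def2-TZVP//B3LYP-D3(BJ)/def2-SVP in the gas phase, in electronic energy, between the separate, relaxed molecules of the two sides. The path shows a reaction energy of 0.8 kcal/mol at ωB97M-V/def2-TZVP//B3LYP-D3(BJ)/def2-SVP in the gas phase, in electronic energy, between the minima at the two ends of the path. The same path also shows a reaction energy of -0.3 kcal/mol at B3LYP-D3(BJ)/def2-SVP in the gas phase, in electronic energy, between the minima at the two ends of the path. The blind forecast of 1.0 kcal/mol for the reaction energy in electronic energy between the separate, relaxed molecules of the two sides at ωB97M-V/def2-TZVP//B3LYP-D3(BJ)/def2-SVP in the gas phase came out 0.9 kcal/mol too low, which counts as a hit.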